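Faced with the two structures, the forecaster reasoned that this should be a dipolar cycloaddition closing a new ring in a single transition state. A sceptic wants the cast named before anything else, so who is who? Partner A is `[N-:4]=[N+:3]=[N:8]c1ccc([N+](=O)[O-])cc1`, which bears N3, N4 and N8, and partner B is `[CH2:1]=[CH:6]C(N)=O`, which bears C1 and C6. The drawing settles several things at once. N8 carries the aryl ring with its nitro group, C6 carries the amide group, and C1 is the methylene end of the double bond. N8-C6 and N4-C1 are the two new bonds, and with N3 they close a five-membered ring.

The forecaster reasoned that the amide group would pull electron density out of the double bond of partner B. It also expected the nitro group to deplete the azide of partner A. It concluded that neither partner would be a strong donor and that the frontier orbitals should match poorly. A poor match should make the climb from the complex a hard one. The forecaster then turned to the new bonds. It expected C1 to have the largest orbital amplitude on the alkene and to be open to attack, and it expected N4-C1 to be the shorter bond for that reason. The forecaster expected N8-C6 to be the longer bond, with an aryl ring on N8 and the amide group on C6. The forecaster concluded that the ring would be far from closed at the saddle point and that this point would sit roughly midway along the path, in a central position.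

What has to be known before any of that can be tested? The shape of the path comes first, for a text about one saddle point needs one to exist alone. The path runs in one stage.

How long is the bond from N4 to C1 at that saddle point? The optimised structure has N4-C1 at 2.08 Å at the transition state. The forecast of 2.12 Å for N4-C1 was 0.04 Å too long, which counts as a hit. And the bond from N8 to C6? Here the calculation finds N8-C6 at 2.17 Å. The forecast of 2.30 Å for N8-C6 was 0.13 Å too long, which counts as a hit. Those distances mean little without their end points, so how long are the finished bonds? The ring in the product has N4-C1 at 1.48 Å at the product end of the path and N8-C6 at 1.46 Å.

Distances alone are a weak witness, and a sceptic asks for a second one. The bond orders are of Wiberg's kind, in the IAO basis and the charges are IAO charges, at B3LYP-D3(BJ)/def2-SVP. For the new bonds, the saddle point carries a bond order of 0.40 for N4-C1 at the transition state and a bond order of 0.30 for N8-C6. Inside the partners, the same structure has a bond order of 1.40 for N8-N3, a bond order of 2.06 for N4-N3 and a bond order of 1.51 for C6-C1. How far along is that? N4-C1 has covered 40% of the way to its product bond order, and N8-C6 has covered 31% of the way to its product bond order. The two forming bonds have made 36% of their change in bond order on average, and the calculation reports a synchronicity of 0.87 at the transition state. So where on the path does the saddle point lie? The blind forecast that the transition state would be central does not hold: the saddle point is early.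

Now the orbitals of the two partners, taken apart from each other. The gap from the HOMO of partner B to the LUMO of partner A at B3LYP-D3(BJ)/def2-SVP, 4.2 eV, is smaller than the gap from the HOMO of partner A to the LUMO of partner B at B3LYP-D3(BJ)/def2-SVP, 6.0 eV. Which way does charge actually travel? Partner B has given up 0.08 e of charge at the transition state, and partner A has taken up 0.08 e of charge at the transition state.

That leaves the question of cost, and the terms of the account have to be fixed before any sum is named. What follows is free energy (harmonic, 1 M) at B3LYP-D3(BJ)/def2-TZVP on geometries from B3LYP-D3(BJ)/def2-SVP in the gas phase wherever nothing else is named, with each barrier counted from the complex of the two partners. What does it take to bend the two partners into that shape? The electronic distortion energy of partner A at B3LYP-D3(BJ)/def2-SVP in the gas phase, 22.2 kcal/mol, is larger than that of partner B, 7.5 kcal/mol. And what do they get back from each other? Their contact brings an electronic interaction energy of -19.1 kcal/mol between the two distorted partners at the transition state at B3LYP-D3(BJ)/def2-SVP in the gas phase. What lies at the far end of the path? The calculation arrives at a reaction energy of -12.0 kcal/mol in free energy (harmonic, 1 M) between the minima at the two ends of the path at B3LYP-D3(BJ)/def2-TZVP//B3LYP-D3(BJ)/def2-SVP in the gas phase. And how much does the height of the pass hang on the choice of method? On the geometries optimised at B3LYP-D3(BJ)/def2-SVP, the saddle point's and those of the minima on both sides, the barrier in free energy (harmonic, 1 M) above the complex of the two partners in the gas phase comes to 19.7 kcal/mol at B3LYP-D3(BJ)/def2-SVP, 18.1 kcal/mol at B3LYP-D3(BJ)/6-31G(d), 21.1 kcal/mol at PBE0-D3(BJ)/def2-TZVP, 26.3 kcal/mol at ωB97X-D/def2-TZVP and 22.3 kcal/mol at B3LYP-D3(BJ)/def2-TZVP. The blind forecast of 26.5 kcal/mol for the barrier in free energy (harmonic, 1 M) above the complex of the two partners at B3LYP-D3(BJ)/def2-TZVP//B3LYP-D3(BJ)/def2-SVP in the gas phase was 4.2 kcal/mol too high. For steps of this kind the more reliable ωB97M-V/def2-TZVP puts the reaction energy about 11 kcal/mol lower than B3LYP-D3(BJ)/def2-TZVP does, which would make it about -23 kcal/mol in free energy for this step.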